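The tert-butyl member runs as `CC(C)(C)[C:7](/[CH:4]=[N:1]/C)=[C:2](C)[CH3:5]>>CC(C)(C)/[C:7](=[CH:4]/[NH:1]C)[C:2](C)=[CH2:5]`, and the cyclobutyl member runs as `C/[N:1]=[CH:4]/[C:7](C1CCC1)=[C:2](C)[CH3:5]>>C[NH:1]/[CH:4]=[C:7](/C1CCC1)[C:2](C)=[CH2:5]`. The two reactions shown share their class: either one, taken from left to right as drawn, is a [1,5] sigmatropic shift of hydrogen from a methyl group, cis to the imine carbon and facing the lone pair of nitrogen, to the nitrogen of a 1-azadiene, giving a dienamine.

The single change between the two structures is the group on C7: a tert-butyl group in the tert-butyl member, a cyclobutyl group in the cyclobutyl member. The tert-butyl group is attached through a carbon that carries three methyl groups. The cyclobutyl group is a ring of four carbons, attached through one of them. On the left-hand side of each reaction stands an azadiene: N1, which carries a methyl group, is double-bonded to C4, and C7 is double-bonded to C2, which carries two methyl groups. One of these methyl groups has C5 as its carbon and holds H5. On the right-hand side stands a dienamine. For both members, H5-N1 forms and H5-C5 breaks. C5-C2 and C7-C4 rise to double bonds, while C2-C7 and C4-N1 drop to single bonds. On each side the changed group stands on C7, an atom of two of these bonds. C2 and C4 are its neighbours, N1 and C5 each lie two bonds from C7, and H5 lies three bonds from it.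

Structures are not part of the comparison: reactants and products are those of B3LYP-D3(BJ)/def2-SVP, and so are the harmonic frequencies; the four reaction energies are computed at B3LYP-D3(BJ)/def2-SVP for the gas phase; reaction energies are ranked with their signs, the more negative being the lower, and not ranked at 1.0 kcal/mol or less apart; for both members the reaction energy is taken between the reactant and the product, each at its lowest located minimum, right-hand side less left-hand side; free energy is meant at 298.15 K, with each molecule as an ideal gas at 1 atm. For the reaction energy in electronic energy the calculation returns -2.8 kcal/mol for the tert-butyl member and 1.5 kcal/mol for the cyclobutyl member: a difference of 4.3 kcal/mol, and the tert-butyl member lies lower. In free energy the reaction energy of the tert-butyl member is -2.1 kcal/mol and that of the cyclobutyl member 3.8 kcal/mol: a difference of 5.9 kcal/mol, and the tert-butyl member lies lower. The cyclobutyl member's reaction energy less the tert-butyl member's equals the energy of an exchange on paper, in which the cyclobutyl member's reaction runs forwards and the tert-butyl member's backwards. Between electronic energy and free energy the shifts in reaction energy are +0.7 kcal/mol for the tert-butyl member, +2.3 kcal/mol for the cyclobutyl member; that takes the difference from +4.3 kcal/mol to +5.9 kcal/mol: a change of 1.6 kcal/mol. For this class the count runs over 146 pairs, which draw on 120 reactions: the median sizes are 1.1 kcal/mol for the shift of a reaction energy and 0.5 kcal/mol for the change of a difference; in eight pairs out of ten the change stays at 0.9 kcal/mol or less; a lower member is named in electronic energy in 95 pairs; in free energy that member stays lower in 80, gives way in none, and the call is too close in 15; this pair was itself counted for the class. In the case of one more pair from this class, take the difference in free energy to be its value in electronic energy: within 0.9 kcal/mol of that value eight times out of ten; in 80 of the 95 ranked pairs the lower member stays the same; a difference changes by 0.5 kcal/mol in the median, a reaction energy on its own shifts by 1.1 kcal/mol: at least twice as much; whether the harmonic treatment is right in itself, these counts do not say. This pair: a change of 1.6 kcal/mol in the difference, outside the 0.9 kcal/mol that covers eight pairs in ten; in electronic energy as in free energy, the lower reaction energy belongs to the tert-butyl member.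

How often such an estimate holds was counted on some computed cases of the class; for further cases it may hold less often.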